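How high is the barrier of this step, `N#Cc1cccc([CH2:6][C:1](=[O:7])[N-:3][Br:9])c1>>N#Cc1cccc([CH2:6][N:3]=[C:1]=[O:7])c1.[Br-:9]`, and what does its transition state look like?

On seeing the structures, the forecaster thought that the anion would lose bromide as C6 moved from C1 to N3, all in one move. As drawn, from left to right, this step is a Hofmann rearrangement of an N-haloamide anion to an isocyanate and a halide ion.

Let us read the drawing with care, the way the forecaster had to. On the left, C6 is the methylene carbon that joins the ring to the carbonyl carbon C1. C1 also carries O7 and N3, and N3 bears the formal negative charge and Br9. The ring has a cyano group meta to C6. On the right, C6 is bonded to N3, C1 sits between N3 and O7, and bromide stands alone as an ion. Between the two sides, C6-N3 forms, C6-C1 breaks, N3-Br9 breaks and C1-N3 rises to a double bond.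

Now follow the reasoning toward a barrier. The forecaster reasoned that the cyano group should dampen the shift of C6 somewhat. It thought that C6 should still migrate readily because the ring should ease a partial positive charge there. The forecaster argued that the negative charge of the anion should give a strong push toward losing bromide. The forecaster inferred from this balance a single figure for the barrier.

Then comes the shape of the saddle point. The forecaster pictured C6 bridging C1 and N3. It expected C6-C1 to be noticeably stretched from a normal single bond. It expected C6-N3 to be still long since the migration should trail the loss of bromide. The forecaster reasoned that bromide loss should be well along while the migration should stand roughly midway. With a symmetric-looking bridge in mind, the forecaster concluded that the transition state should be central.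

You asked about the height of the climb, and that is where the calculation comes in. Energies are given in electronic energy at ωB97M-V/def2-TZVP//B3LYP-D3(BJ)/ma-def2-SVP (with p functions on hydrogen) in a conductor-like polarizable continuum model of water, unless something else is named, and a barrier is counted from the minimum at the reactant end of the path; the geometries were optimised in that medium too. With the saddle point and the minima on both sides kept as optimised at B3LYP-D3(BJ)/ma-def2-SVP (with p functions on hydrogen), the barrier in electronic energy above the minimum at the reactant end of the path in a conductor-like polarizable continuum model of water comes to 15.7 kcal/mol at B3LYP-D3(BJ)/ma-def2-SVP (with p functions on hydrogen), 14.2 kcal/mol at B3LYP-D3(BJ)/def2-TZVP, 19.3 kcal/mol at M06-2X/def2-TZVP, 19.5 kcal/mol at ωB97X-D/def2-TZVP and 19.9 kcal/mol at ωB97M-V/def2-TZVP. The blind forecast of 22.0 kcal/mol for the barrier in electronic energy above the minimum at the reactant end of the path at ωB97M-V/def2-TZVP//B3LYP-D3(BJ)/ma-def2-SVP (with p functions on hydrogen) in a conductor-like polarizable continuum model of water lies 2.1 kcal/mol over the calculated value. For the whole step the calculation has a reaction energy in electronic energy between the minima at the two ends of the path at ωB97M-V/def2-TZVP//B3LYP-D3(BJ)/ma-def2-SVP (with p functions on hydrogen) in a conductor-like polarizable continuum model of water that comes to -37.4 kcal/mol.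

You also asked about the look of the transition state, so take the drawn bonds one at a time. For the bond that forms, the optimised saddle point has C6-N3 at 2.12 Å at the transition state. The forecast of 2.00 Å for C6-N3 is 0.12 Å shorter than the calculated value and counts as a hit. That bond ends with C6-N3 at 1.44 Å at the product end of the path. The bond to the carbonyl carbon starts with C6-C1 at 1.55 Å at the reactant end of the path and reaches C6-C1 at 1.79 Å at the transition state. The forecast of 1.90 Å for C6-C1 is 0.11 Å longer than the calculated value and counts as a hit. The bond to bromine starts with N3-Br9 at 1.96 Å at the reactant end of the path and reaches N3-Br9 at 2.57 Å at the transition state.

Lengths are one measure, and bond orders and charges are two more. By bond order is meant the Wiberg bond order in the IAO basis, by charge the IAO charge, at B3LYP-D3(BJ)/ma-def2-SVP (with p functions on hydrogen). The saddle point shows C6-N3 with a bond order of 0.26 at the transition state, C6-C1 with a bond order of 0.51 and N3-Br9 with a bond order of 0.31. By both length and bond order, the bridge is less symmetric than the forecaster pictured, with C6 still bound more closely to C1 than to N3. The two remaining bonds on the path stand with C1-N3 with a bond order of 1.77 and C1-O7 with a bond order of 1.62. Look next at the leaving atom, where the path starts with Br9 with a charge of -0.10 e at the reactant end of the path and reaches Br9 with a charge of -0.70 e at the transition state. The atom it leaves goes from N3 with a charge of -0.58 e at the reactant end of the path to N3 with a charge of -0.36 e at the transition state.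

That leaves the sequence of events. Along the path the bonds change in one stage. Along the path N3-Br9 changes before C6-N3. How far has each bond come at the saddle point? C6-N3 has made 25% of its change in bond order at the transition state, C6-C1 has made 44% of its change in bond order and N3-Br9 has made 66% of its change in bond order. On average the three forming and breaking bonds stand at 45% of their change in bond order, with a synchronicity of 0.77 at the transition state. The blind forecast that the transition state would be central holds: the transition state is central.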